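The same four-membered ring, with one oxygen among its atoms and two methyl groups on one carbon, stands in both reactants, and the same step is drawn for both: `CCC(=O)[C:7]1=[CH:6][O:5][C:3]1(C)C>>CCC(=O)[C:7]([CH:6]=[O:5])=[C:3](C)C` for the propanoyl member and `C[C:3]1(C)[O:5][CH:6]=[C:7]1c1cccc(C#N)c1>>C[C:3](C)=[C:7](c1cccc(C#N)c1)[CH:6]=[O:5]` for the 3-cyanophenyl member. In each, O5-C3 breaks and the ring opens. O5-C6 rises to a double bond, C7-C3 rises to a double bond, and C6-C7 drops to a single bond.

The one change is the group on C7. The propanoyl group joins C7 through its carbonyl carbon, the 3-cyanophenyl group through a carbon of its benzene ring. C7 neither gains nor loses a neighbouring atom in this step, but it is bonded to C3, the atom that parts from O5. The varied group therefore stands next to the bond that breaks, one atom away from it. Three questions are open. How high is the barrier with each group? How far has the breaking bond gone in each transition state? What charge does C3 carry there?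

Energies are given in electronic energy at ωB97M-V/def2-TZVP//B3LYP-D3(BJ)/def2-SVP in the gas phase, unless something else is named, and a barrier is counted from the reactant at its lowest located minimum. In the calculation, going from the propanoyl member to the 3-cyanophenyl member raises the barrier in electronic energy above the reactant at its lowest located minimum at ωB97M-V/def2-TZVP//B3LYP-D3(BJ)/def2-SVP in the gas phase by 4.3 kcal/mol, from 23.5 kcal/mol to 27.8 kcal/mol.

Now to the two transition states, for which charges are IAO charges and bond orders are Wiberg bond orders in the IAO basis, at B3LYP-D3(BJ)/def2-SVP. The bond to ask about is O5-C3, the one that breaks, along with the oxygen at one end of it. In the computed structures, the two members are about the same in the share of its change in bond order that O5-C3 has made and the charge on O5, all at the transition state. The other end of that bond is C3, the atom next to the varied group. For this atom, the charge on C3 at the transition state of the propanoyl member, 0.31 e, is more positive than that at the transition state of the 3-cyanophenyl member, 0.27 e.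

The step ends at the ring-opened products, and there the reaction energy in electronic energy between the reactant and the product, each at its lowest located minimum at ωB97M-V/def2-TZVP//B3LYP-D3(BJ)/def2-SVP in the gas phase for the 3-cyanophenyl member, -16.1 kcal/mol, is lower than that for the propanoyl member, -12.9 kcal/mol. Read at the level of the geometries, the barrier in electronic energy above the reactant at its lowest located minimum at B3LYP-D3(BJ)/def2-SVP in the gas phase for the 3-cyanophenyl member, 24.0 kcal/mol, is higher than that for the propanoyl member, 19.7 kcal/mol.

Does the charge on C3 go along with the barrier in these two members?

In this pair the lower barrier in electronic energy above the reactant at its lowest located minimum at ωB97M-V/def2-TZVP//B3LYP-D3(BJ)/def2-SVP in the gas phase goes with the more positive charge on C3 at the transition state.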